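Start with the groups on the reacting atoms, and read them off the reaction as drawn: `FC(F)[C:8]#[N+:1][S-:6].CS[CH:3]=[CH2:7]>>CS[C@@H:3]1[C:8](C(F)F)=[N:1][S:6][CH2:7]1`. As drawn, from left to right, this step is a 1,3-dipolar cycloaddition of a nitrile sulfide to an alkene.

What do you have on the left? The nitrile sulfide is a chain of three reacting atoms: C8, N1 and S6. C8 carries a difluoromethyl group, a carbon with two fluorines and one hydrogen, and a triple bond joins C8 to N1. N1 bears a formal positive charge. S6, at the end of the chain, bears a formal negative charge and is bonded to N1 alone.

And the alkene? It is methyl vinyl sulfide, and its two reacting atoms are the carbons of the double bond, C3 and C7. C3 bears one hydrogen and the sulfur of a methylthio group. C7 is a methylene end, with two hydrogens.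

Which bonds have to change? Look at the ends: the chain offers C8 and S6, the alkene offers C3 and C7. Two bonds form. C8-C3 joins the carbon with the difluoromethyl group to the carbon with the methylthio group, and S6-C7 joins the sulfur end of the chain to the methylene end. C8-N1, drawn as a triple bond on the left, drops to a double bond. C3-C7 drops to a single bond. Does anything leave? Nothing does: every atom of both molecules stands in the drawn product.

What is new in that product? It is a five-membered ring of C3, C8, N1, S6 and C7, and it has no formal charges. C8 bears the difluoromethyl group and the double bond to N1. C3 bears the methylthio group and one hydrogen, and it is a stereocentre. C7 is a ring methylene bonded to S6.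

B3LYP-D3(BJ)/def2-SVP for energies, geometries and harmonic frequencies alike, ideal gases at 298.15 K and 1 atm each; in this class two molecules meet at the saddle point, and barriers count from the separated molecules. A Gibbs free energy of activation adds to the electronic barrier the changes in zero-point energy, thermal enthalpy and, times minus the temperature, entropy. In electronic energy 2.1 kcal/mol, in free energy 15.9 kcal/mol: this reaction's correction comes to +13.8 kcal/mol. The entropy term alone comes to +13.3 kcal/mol: at the saddle point two molecules move as one unit, and free motion has turned into vibration. In the 491 reactions counted for this class the median correction is +13.3 kcal/mol, four in five from +12.2 kcal/mol to +14.8 kcal/mol; here it lies inside that range. Among these reactions a correction of +13.3 kcal/mol brought the electronic barrier to the one in free energy, within a margin of 1.5 kcal/mol, in at least four cases in five. Here: 15.4 kcal/mol by the sum, 15.9 kcal/mol by the calculation: 0.5 kcal/mol apart, inside the margin.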